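Nothing here goes on trust, and the drawings come ahead of any claim. `C[CH:8]=[O:9].C=[C:2](C)[CH:1]=O>>C=[C:2](C)[C@@H:8](C)[O:9][CH:1]=O` is the first reaction, and `C[N:12](C[CH:10]=[CH2:11])[C:7](=O)O>>C[N:12]1C[CH:10]1[CH2:11][C:7](=O)O` is the second reaction. Which stands higher, the barrier for acetaldehyde and methacrolein recombining into a formate ester, or the barrier for one allyl carbamic acid rearranging into an aziridine acid, and does their order last on the walk from electronic energy to free energy?

Begin with what can be checked by eye. The first reaction begins with two aldehydes. One is acetaldehyde: C8 carries a methyl group and a hydrogen, and a double bond joins C8 to O9. The other is methacrolein, and its atoms deserve a careful look. C2 carries a methyl group, a methylene end through a double bond, and the formyl carbon C1. C1 bears a hydrogen and a double-bonded oxygen of its own, which keeps its place throughout.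

Now the changes, one at a time. C2-C8 forms, a new bond between the alkene carbon of methacrolein and the carbonyl carbon of acetaldehyde. C1-O9 forms, and the formyl carbon lands on the oxygen of acetaldehyde. C2-C1 breaks, and the formyl group leaves its old carbon. C8-O9 drops to a single bond. Check the tally: two bonds form, one breaks, and one double bond becomes a single bond. The reacting atoms C1, C2, C8 and O9 form a ring of four atoms at the transition state.

What stands at the end is one molecule, an open chain and a formate ester. C1 sits on O9 and keeps its hydrogen and its double-bonded oxygen. C8 carries four different groups, namely its methyl group, its hydrogen, O9 and C2, and the drawing gives it a defined hand. C2 keeps its methyl group and its methylene end. The ester link and the stereocentre were absent at the start.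

The second reaction begins with a single molecule, a carbamic acid. N12 carries three groups: a methyl group, an allyl chain and the carboxyl carbon C7. C7 bears a double-bonded oxygen and a hydroxyl group. The allyl chain runs from N12 through a methylene group to C10, and a double bond joins C10 to the terminal carbon C11.

The same audit applies. C7-C11 forms, and the carboxyl carbon gains the terminal carbon as its neighbour. N12-C10 forms, and a ring closes. N12-C7 breaks, and the nitrogen gives up its carboxyl carbon. C10-C11 drops to a single bond. At the transition state the reacting atoms C7, C11, C10 and N12 form a ring of four atoms.

The drawn product holds a different ring. N12, C10 and the methylene group between them make a ring of three atoms, an aziridine. N12 keeps its methyl group. C11 is now a methylene group linking C10 to C7, and C7 keeps both its oxygens, the acid group intact on its new carbon.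

Lay the two drawings side by side. Each moves a carbon bearing a double-bonded oxygen from one neighbour to a new one. Each forms two bonds, breaks one, and turns one double bond into a single bond. Each ends in one molecule. The differences are just as plain. The group that moves is a formyl group in one drawing and a carboxyl group in the other. The bond that breaks joins two carbons in one and nitrogen to carbon in the other. The double bond that gives way is carbon-oxygen in one and carbon-carbon in the other. One product is an open chain, and the other holds a ring of three atoms. A sceptic keeps every entry of that list in view and pins nothing on any one of them.

Count the molecules on the left of each arrow and scan the reacting atoms for hydrogen: the first reaction starts from two molecules, the second reaction from one; in neither is a hydrogen among the atoms whose bonds form or break. The first reaction's barriers are counted from the separated molecules, the second's from the minimum at the reactant end of the path; all stand at ωB97M-V/def2-TZVP on geometries from B3LYP-D3(BJ)/def2-SVP in the gas phase. Temperature 298.15 K; zero-point and thermal terms from a frequency calculation at B3LYP-D3(BJ)/def2-SVP. The aldehyde pair comes up for inspection now, with the carbamic acid right behind it.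

For the first reaction, in kcal/mol: 61.7 in electronic energy, 62.9 with zero-point energy, 61.9 as an enthalpy, 75.9 as a free energy (harmonic, 1 atm), 74.0 as a free energy (low modes after Grimme, 1 M). From electronic energy to free energy, the second reaction's barrier in kcal/mol reads 74.0 (electronic energy), 72.2 (zero-point energy added), 71.4 (enthalpy), 74.2 (free energy, harmonic, 1 atm), 73.4 (free energy, low modes after Grimme, 1 M).

The count of species going in stands at two in one drawing and one in the other. From 1 atm to 1 M: the first reaction's free-energy barrier, in which two molecules become one saddle point, falls by 1.9 kcal/mol at 298.15 K (RT ln 24.46); the second reaction's, in which one species goes in, stays as it is. What is left of the last step once the standard state is set aside, about +0.1 in the first reaction and about -0.8 kcal/mol in the second, is the low modes' treatment after Grimme.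

Set the aldehyde pair beside the carbamic acid in the calculation, and in electronic energy the second reaction's barrier is the higher by 12.3 kcal/mol; in free energy (low modes after Grimme, 1 M) the two lie within 1.0 kcal/mol of each other: the gap has closed to within that mark. Two aldehydes that pass a formyl group across stand on one side, a carbamic acid that closes a ring of three atoms on the other. The gap between the two barriers, the first reaction's less the second's, is -12.3 kcal/mol in electronic energy and +0.6 kcal/mol in free energy (low modes after Grimme, 1 M): a change by +12.9 kcal/mol, made up of +3.0 from zero-point energy, -0.2 from the step to enthalpy, +11.2 from the step to free energy and -1.1 kcal/mol from the last step. Every atom that goes in comes out in the one product of each reaction. No step moves the gap as far as the step to free energy; the parts of the step to free energy and of the last step have opposite signs. Back at the two drawings, from enthalpy to free energy (harmonic, 1 atm) the first reaction's barrier shifts by +14.0 and the second reaction's by +2.8 kcal/mol; 11.2 kcal/mol lies between the two steps, and the higher one is the first reaction's.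

Acetaldehyde and methacrolein are two molecules that are one structure at the saddle point. The first reaction's step from enthalpy to free energy (harmonic, 1 atm), +14.0 kcal/mol, by its parts: +10.7 from translation, +5.7 from rotation, -2.4 kcal/mol from vibrations. The carbamic acid is one molecule that is still one structure at its saddle point. The second reaction: translation 0.0, rotation +0.2, vibrations +2.6 kcal/mol: together the step of +2.8 kcal/mol from enthalpy to free energy (harmonic, 1 atm). Counting the molecules that go in, two in one drawing and one in the other, of the two steps from enthalpy to free energy, the motion of whole molecules (translation and rotation) gives +16.4 in the first reaction and +0.2 kcal/mol in the second reaction: in the first reaction the vibrations give back a part of what the lost motion costs. For our own pair of reactions, as in 100 of 100 pairs of this kind, the reaction from two molecules has the higher step from enthalpy to free energy. At the saddle point the two partners are one structure: what were free motions of two whole molecules are vibrations of one; that costs entropy, and so free energy at 298.15 K. Across the two drawings, in both reactions the step that moves the barrier most is the step from enthalpy to free energy (harmonic, 1 atm): +14.0 kcal/mol in the first, +2.8 kcal/mol in the second.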